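On seeing `c1ccc([N+:5](=[CH2:3])[O-:1])cc1.N#C/[CH:7]=[CH:8]/C#N>>N#C[C@@H:7]1[CH2:3][N:5](c2ccccc2)[O:1][C@H:8]1C#N`, the forecaster reasoned that the two cyano groups would leave the alkene strongly electron poor. As drawn, from left to right, this step is a 1,3-dipolar cycloaddition of a nitrone to an alkene. Partner A is `[CH2:3]=[N+:5]([O-:1])c1ccccc1`, which bears O1, C3 and N5, and partner B is `N#C/[CH:7]=[CH:8]/C#N`, which bears C7 and C8.

Reading the drawing needs no computer. In partner A, N5 carries a formal positive charge and O1 a formal negative one, and C3 is a methylene carbon with no substituent. In partner B, C7 and C8 each carry one hydrogen and one cyano group. Two bonds form, C3-C7 and O1-C8, and they close a five-membered ring of O1, N5, C3, C7 and C8, with the phenyl group on N5. Both C3-N5 and C7-C8 drop to a single bond.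

The forecaster mistook the open carbon C3 for the most nucleophilic site of the dipole, which in a nitrone is the oxygen. From that premise it reasoned that such a polarized pairing would bring C3 nearer to C7 than O1 to C8 at the transition state. It expected the oxygen end to follow as charge shifted onto C8. The forecaster concluded that the transition state would be central, midway along the path. The forecaster reasoned that the addition would cost entropy and that an electronic penalty would remain even with a well-matched partner. It expected these costs to set the height of the barrier above the complex of the two partners.

What can be checked, and in what sequence? A distance means little until one knows what kind of point it belongs to, so the shape of the path has to come before anything else. The path runs in one stage, and the saddle point on it has a single imaginary frequency of 346i cm-1. Does that mode stretch both forming bonds? Of the stretching of the two forming bonds in the imaginary mode, C3-C7 makes up 67%.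

Next, how far apart do the reacting atoms stand at that point? The carbon-carbon contact comes up for inspection to begin with, and a distance is worth more with its end point beside it. The optimised structure has C3-C7 measuring 2.12 Å at the transition state, and the finished ring has C3-C7 measuring 1.55 Å at the product end of the path. The blind forecast of 2.15 Å for C3-C7 at the transition state turned out 0.03 Å too long, which counts as a hit.

The oxygen end needs the same check, with the same two points on the path. Here the saddle point has O1-C8 measuring 2.07 Å, and the finished ring has O1-C8 measuring 1.44 Å at the product end of the path. The blind forecast of 2.35 Å for O1-C8 at the transition state turned out 0.28 Å too long.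

Two distances cannot place a saddle point on the path by themselves, and a second measure is needed beside them. The charges are IAO charges and the bond orders are of Wiberg's kind, in the IAO basis, at B3LYP-D3(BJ)/def2-SVP. The new bonds appear as C3-C7 with a bond order of 0.42 at the transition state and O1-C8 with a bond order of 0.36. Among the bonds already present in the partners, the same structure has C3-N5 with a bond order of 1.33, C7-C8 with a bond order of 1.35 and N5-O1 with a bond order of 1.23. How far along does that put the two forming bonds? C3-C7 stands at 43% of its change in bond order, and O1-C8 stands at 36% of its change in bond order. On average the two forming bonds stand at 39% of their change in bond order, and the pair shows a synchronicity of 0.91 at the transition state. The blind forecast that the transition state would be central does not hold: the saddle point is early.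

Which frontier orbitals lie closest across the two partners? Partner A brings the HOMO of partner A at -6.2 eV at B3LYP-D3(BJ)/def2-SVP, and partner B brings the LUMO of partner B at -3.2 eV at B3LYP-D3(BJ)/def2-SVP. The gap from the HOMO of partner A to the LUMO of partner B at B3LYP-D3(BJ)/def2-SVP, 2.9 eV, is smaller than the gap from the HOMO of partner B to the LUMO of partner A at B3LYP-D3(BJ)/def2-SVP, 7.0 eV.

One question is left, the height of the climb, and no such figure can be weighed until the terms of the count are fixed. Here the level is ωB97M-V/def2-TZVP//B3LYP-D3(BJ)/def2-SVP in the gas phase, energies are told in free energy (harmonic, 1 atm) and a barrier is measured from the complex of the two partners, save where something else is named. The two ends of the path come first, and the calculation separates them by a reaction energy of -20.8 kcal/mol at ωB97M-V/def2-TZVP//B3LYP-D3(BJ)/def2-SVP in the gas phase, in free energy (harmonic, 1 atm), between the minima at the two ends of the path. For the climb itself it gives a 14.7 kcal/mol barrier at ωB97M-V/def2-TZVP//B3LYP-D3(BJ)/def2-SVP in the gas phase, in free energy (harmonic, 1 atm), above the complex of the two partners. The blind forecast of 26.0 kcal/mol for the barrier in free energy (harmonic, 1 atm) above the complex of the two partners at ωB97M-V/def2-TZVP//B3LYP-D3(BJ)/def2-SVP in the gas phase turned out 11.3 kcal/mol too high.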